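What can I read off this step from its structures, atom by atom?

Start with the reaction as drawn: `O=[C:3]1[CH2:7][CH:5]=[C:2](C2CCCC2)[CH2:4][O:1]1>>O=[C:3]=[O:1].C1CCC([C:2]([CH:5]=[CH2:7])=[CH2:4])C1`. The step drawn here, read from left to right, is a retro-hetero-Diels-Alder loss of carbon dioxide from a 3,6-dihydro-2-pyranone to a diene. A cyclopentyl group sits on C2, and the double bond of the reactant's ring joins C2 to C5, which bears one hydrogen. C4 and C7 are both methylene carbons. C4 stands between C2 and the ring oxygen O1, and C7 stands between C5 and the carbonyl carbon C3. C3 carries the carbonyl oxygen and is also bonded to O1, which closes a six-membered ring of O1, C3, C7, C5, C2 and C4. Two bonds break: C7-C3 and C4-O1. O1-C3 rises to a double bond, and C3 with its two oxygens becomes carbon dioxide. In the other product, C2-C4 rises to a double bond, C7-C5 rises to a double bond, and C5-C2 drops to a single bond. C4 and C7 are the methylene ends of this diene, and C2 and C5 are its inner carbons.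

Barriers are heights above the reactant at its lowest located minimum; every barrier here is an electronic energy at B3LYP-D3(BJ)/def2-SVP; the structures are the gas-phase ones throughout, and a solvent model is laid on them in single-point calculations. This step has a barrier of 38.9 kcal/mol in a conductor-like polarizable continuum model of acetonitrile and one of 39.7 kcal/mol in the SMD (solvation model based on density) continuum model of acetonitrile, a shift of +0.8 kcal/mol with the change of model. Among the steps counted for the class, 493 in all, the same change of model shifts the barrier by +0.7 kcal/mol in the median, and by +0.3 kcal/mol to +1.1 kcal/mol in eight of ten; this step is one of the counted; it lies within that span. If a further step of this class is in question, the class's rule gives that step's barrier in the SMD model of acetonitrile as the one in the conductor-like model of acetonitrile plus 0.7 kcal/mol, plus or minus 0.4 kcal/mol (so far does the span reach from its median); what the margin covers is the shift's spread among the counted steps, not a model's error; more than half of the median shift is margin here (0.4 kcal/mol of 0.7 kcal/mol): the direction carries to a further step, the size much less so. For the step at hand, 38.9 kcal/mol plus 0.7 kcal/mol gives 39.6 kcal/mol; the calculation in the SMD model of acetonitrile gives 39.7 kcal/mol; the two lie 0.1 kcal/mol apart, inside the margin; without the 0.7 kcal/mol of the rule the gap is 0.8 kcal/mol.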